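When people quote the barrier of this step, which number do they mean?

Start with the bonds that have to change in `C[C:3]([O:9][C@@H:4](c1cc(F)cc(F)c1)[CH:7]=[CH2:5])=[NH:8]>>C[C:3](=[O:9])[NH:8][CH2:5]/[CH:7]=[CH:4]/c1cc(F)cc(F)c1`: N8-C5 forms and O9-C4 breaks. In the same step, C3-O9 rises to a double bond and N8-C3 drops to a single bond, while C4-C7 rises to a double bond and C7-C5 drops to a single bond. The ring with its two fluorine atoms stays on C4, and the methyl group stays on C3. The step drawn here, read from left to right, is a [3,3]-sigmatropic rearrangement of an allylic imidate to an amide (the Overman type). In the calculation, the transition state holds the reacting atoms in a ring of six atoms, a chair.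

Now your question. How high does that saddle point stand above the reactant? And how far does the answer move with the kind of energy one quotes?

Take one convention to begin with: the level is ωB97M-V/def2-TZVP//B3LYP-D3(BJ)/def2-SVP in the gas phase, the energies are given in electronic energy and a barrier is counted from the reactant at its lowest located minimum, unless something else is named. On that footing the calculation gives a barrier that comes to 40.1 kcal/mol above the reactant at its lowest located minimum, in electronic energy at ωB97M-V/def2-TZVP//B3LYP-D3(BJ)/def2-SVP in the gas phase.

The next term is the zero-point energy. With it, one finds a barrier that comes to 38.6 kcal/mol above the reactant at its lowest located minimum, in electronic energy with zero-point energy at ωB97M-V/def2-TZVP//B3LYP-D3(BJ)/def2-SVP in the gas phase. Counted as a shift, going from electronic energy to electronic energy with zero-point energy at B3LYP-D3(BJ)/def2-SVP in the gas phase lowers the barrier, counted from the reactant at its lowest located minimum, by 1.5 kcal/mol.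

Then comes the enthalpy. The enthalpy of activation is the enthalpy of the saddle point minus that of the reactant: the electronic difference with the zero-point and thermal terms included. For this step the result is a barrier that comes to 38.3 kcal/mol above the reactant at its lowest located minimum, in enthalpy at ωB97M-V/def2-TZVP//B3LYP-D3(BJ)/def2-SVP in the gas phase.

Free energy comes with two choices, the treatment of the low modes and the standard state. With the harmonic treatment, the calculation arrives at a barrier that comes to 39.2 kcal/mol above the reactant at its lowest located minimum, in free energy (harmonic, 1 atm) at ωB97M-V/def2-TZVP//B3LYP-D3(BJ)/def2-SVP in the gas phase. How far does that stand from the electronic value? Going from electronic energy to free energy (harmonic, 1 atm) at B3LYP-D3(BJ)/def2-SVP in the gas phase moves the barrier, counted from the reactant at its lowest located minimum, by 0.9 kcal/mol: the two values count as about the same. Switch the low modes to the treatment after Grimme, and the result is a barrier that comes to 39.0 kcal/mol above the reactant at its lowest located minimum, in free energy (low modes after Grimme, 1 atm) at ωB97M-V/def2-TZVP//B3LYP-D3(BJ)/def2-SVP in the gas phase. Go back to the harmonic treatment and switch the standard state: that brings a barrier that comes to 39.2 kcal/mol above the reactant at its lowest located minimum, in free energy (harmonic, 1 M) at ωB97M-V/def2-TZVP//B3LYP-D3(BJ)/def2-SVP in the gas phase. Make both switches, and one has a barrier that comes to 39.0 kcal/mol above the reactant at its lowest located minimum, in free energy (low modes after Grimme, 1 M) at ωB97M-V/def2-TZVP//B3LYP-D3(BJ)/def2-SVP in the gas phase.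

Where does the step lead? The step shows a reaction energy of -26.1 kcal/mol between the minima at the two ends of the path, in electronic energy at ωB97M-V/def2-TZVP//B3LYP-D3(BJ)/def2-SVP in the gas phase. The calculation also has a reaction energy of -30.3 kcal/mol between the minima at the two ends of the path, in electronic energy at B3LYP-D3(BJ)/def2-SVP in the gas phase.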